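Read `C/[CH:8]=[N:7]/[C:2](C)(N)[CH:5](C)[CH3:3]` from the middle outward. C2 is a fully substituted carbon: it carries a methyl group, an amino group, the imine nitrogen N7 and the isopropyl carbon C5. N7 is doubly bonded to C8, which holds one hydrogen and a methyl group. C5 bears two methyl groups, and one of them is C3 with the hydrogen H3.

The products are `C[CH2:8]/[N:7]=[C:2](\C)N` and `C[CH:5]=[CH2:3]`. To get there, H3 has to leave C3 and arrive on C8: C3-H3 breaks and C8-H3 forms. C2-C5 breaks, and this is what sets the propene free. Along the chain, C5-C3 rises to a double bond, C2-N7 rises to a double bond, and C8-N7 drops to a single bond. At the saddle point the reacting atoms C8, N7, C2, C5, C3 and H3 form a ring of six atoms. The saddle point and the minima on both sides of it were optimised at B3LYP-D3(BJ)/def2-SVP; each of the other levels is a single point on those structures.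

A chemist who finds one barrier quoted for this fragmentation has two things to ask. How high is the barrier? And by how much does the number differ when another level is applied to the same step?

A convention comes before any energy: barriers are counted from the minimum at the reactant end of the path; unless something else is named they are given in electronic energy, in the gas phase, at B3LYP-D3(BJ)/def2-SVP.

The shifts are told ahead of the barriers, starting with the level that keeps the basis set of the geometry's own level. The calculation finds that, in electronic energy in the gas phase, the change from B3LYP-D3(BJ)/def2-SVP to B3LYP/def2-SVP//B3LYP-D3(BJ)/def2-SVP raises the barrier, counted from the minimum at the reactant end of the path, by 1.1 kcal/mol. For the remaining level, in electronic energy in the gas phase, the change from B3LYP-D3(BJ)/def2-SVP to ωB97M-V/def2-TZVP//B3LYP-D3(BJ)/def2-SVP raises the barrier, counted from the minimum at the reactant end of the path, by 10.5 kcal/mol.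

Now the barriers themselves: with the saddle point and the minima on both sides kept as optimised at B3LYP-D3(BJ)/def2-SVP, the barrier in electronic energy above the minimum at the reactant end of the path in the gas phase comes to 45.4 kcal/mol at B3LYP-D3(BJ)/def2-SVP, 46.4 kcal/mol at B3LYP/def2-SVP and 55.9 kcal/mol at ωB97M-V/def2-TZVP.

What is left is the energy balance of amidine plus propene against the starting imine. The geometry's own level gives a 9.1 kcal/mol reaction energy in electronic energy between the minima at the two ends of the path at B3LYP-D3(BJ)/def2-SVP in the gas phase. Next in the same order stands a 6.6 kcal/mol reaction energy in electronic energy between the minima at the two ends of the path at B3LYP/def2-SVP//B3LYP-D3(BJ)/def2-SVP in the gas phase. The third entry is a 12.0 kcal/mol reaction energy in electronic energy between the minima at the two ends of the path at ωB97M-V/def2-TZVP//B3LYP-D3(BJ)/def2-SVP in the gas phase.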